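What sits on the reacting atoms can be read off `C[CH:1]=[O:6].[H]/N=[CH:4]\[OH:7]>>[H]/N=[CH:4]\[O:6][CH:1](C)[OH:7]`. C1 carries a methyl group and a hydrogen, and its double bond goes to O6. C4 carries a hydrogen, the hydroxyl oxygen O7 and a double bond to a nitrogen that bears a hydrogen of its own. O7 keeps its hydrogen from left to right.

What has to change? C1-O7 forms, C4-O6 forms, C4-O7 breaks, and C1-O6 drops to a single bond. The hydroxyl oxygen thus passes from C4 to C1, and the carbonyl oxygen O6 ends up on C4. At the saddle point the reacting atoms form a ring of four atoms: C1, O6, C4 and O7.

The saddle point and the minima on both sides were optimised at B3LYP-D3(BJ)/def2-SVP, and every other level here is a single point on those geometries. Two questions are open. How high is the saddle point at the level of the optimisation? And how far does that number differ at the other levels?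

What follows is electronic energy at B3LYP-D3(BJ)/def2-SVP in the gas phase wherever nothing else is named, with each barrier counted from the separated molecules. For this step the calculation arrives at a barrier of 49.3 kcal/mol in electronic energy above the separated molecules at B3LYP-D3(BJ)/def2-SVP in the gas phase.

Next in line is B3LYP/def2-SVP. The single point there yields a barrier of 53.1 kcal/mol in electronic energy above the separated molecules at B3LYP/def2-SVP//B3LYP-D3(BJ)/def2-SVP in the gas phase. What does the dispersion term contribute? At B3LYP-D3(BJ)/def2-SVP, in electronic energy, the D3(BJ) dispersion term lowers the barrier, counted from the separated molecules, by 3.7 kcal/mol.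

The remaining level is M06-2X/def2-TZVP. Its single point comes to a barrier of 52.3 kcal/mol in electronic energy above the separated molecules at M06-2X/def2-TZVP//B3LYP-D3(BJ)/def2-SVP in the gas phase. How far apart do this level and the level of the optimisation stand? Set against B3LYP-D3(BJ)/def2-SVP, M06-2X/def2-TZVP//B3LYP-D3(BJ)/def2-SVP raises the barrier, counted from the separated molecules, by 2.9 kcal/mol, both in electronic energy in the gas phase.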